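On seeing `c1(C(C)C)ccc([c:6]([O-:7])c1)[C@H](N1CC[C@H](C1)NC(OC(C)(C)C)=O)c1ccncc1.c1c(ccc(F)c1)[CH2:5][Br:4]>>C(C)(C)(C)OC(=O)N[C@@H]1CCN(C1)[C@@H](c1[c:6]([O:7][CH2:5]c2ccc(F)cc2)cc(C(C)C)cc1)c1ccncc1.[Br-:4]` the forecaster pictured O7 attacking C5 from the back while bromide leaves. The step is an SN2 attack on an alkyl halide by an aryloxide.

Let us first read the drawing on the board. O7 carries the formal negative charge and sits on the ring carbon C6. C5 is the methylene carbon between the fluorophenyl ring and Br4. The ring carbon next to C6 bears a stereocentre, and that stereocentre carries a pyridine ring and the nitrogen of a five-membered ring. The five-membered ring holds the carbamate group. O7-C5 forms and C5-Br4 breaks.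

Now we take the forecaster's reasons for the barrier. The forecaster reasoned that a phenoxide was a delocalized and fairly weak nucleophile, which would mean a higher intrinsic barrier than an alkoxide's. It thought the carbamate group might fold back toward O7. That contact should be partly given up at the saddle point and should raise the barrier somewhat. The forecaster argued that the benzylic carbon was a good substitution center. The fluorophenyl ring should help stabilize the transition state, and bromide should be a good leaving group. The forecaster judged these opposing effects and guessed one net barrier.

For the geometry, the forecaster judged the step exothermic, since a stronger carbon-oxygen bond should form and a less basic anion should leave. It concluded that the transition state should be early to moderately early. C5-Br4 should stretch from its reactant length. The forecaster reasoned that benzylic transition states were somewhat loose, and that O7-C5 should stay long compared with its final length.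

Let us now turn to the calculation. Both geometries and energies stem from OrbMol v2, which is a neural network potential. For the energies, barriers count from the partners' complex, in gas-phase electronic energy, save where noted. We begin with the height of the step, and the calculation returns a 20.0 kcal/mol barrier. The blind forecast of 11.0 kcal/mol for the barrier lies 9.0 kcal/mol under the calculated value. The path was followed from a single starting conformer.

Next we look at the transition state itself. The geometry there has O7-C5-Br4 at 168° at the saddle point. GFN2-xTB supplied charges and Wiberg bond orders. At this saddle point we read an O7-C5 bond order of 0.29 in the transition state, a C5-Br4 bond order of 0.50 and a C6-O7 bond order of 1.29.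

Now for the breaking bond. The optimised structures have a C5-Br4 distance of 1.97 Å at the path's start and C5-Br4 at 2.41 Å at the saddle. The guess of 2.30 Å for C5-Br4 is 0.11 Å shorter than the calculated value.

That leaves the forming bond, where we write up O7-C5 at 1.44 Å at the product end of the path and O7-C5 at 2.08 Å at the saddle point. The guess of 2.07 Å for O7-C5 is 0.01 Å shorter than the calculated value. The potential was trained to match ωB97M-V/def2-TZVPD.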